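Groups on the reacting atoms, straight off the drawing: `CCOC(N(c1nc(N)c(c(N[C@H](C)[C@@H](O)COc2ccccc2)[c:7]1)N)C[CH:6]=[CH2:9])=O>>c1([c:7]2c(N(C(OCC)=O)C[CH:6][CH2:9]2)nc(c1N)N)N[C@@H]([C@@H](O)COc1ccccc1)C`. C7 is the pyridine ring carbon drawn with the open valence. One ring neighbour of C7 carries the nitrogen that bears the ethoxycarbonyl group and the allyl group; the other ring neighbour carries the secondary amine with the phenoxy alcohol side chain. The two remaining ring carbons each carry an amino group, and the ring nitrogen is bonded to the carbon bearing the carbamate nitrogen. C6 is the inner alkene carbon, bonded to the methylene on that nitrogen, and C9 is the terminal alkene methylene. The drawing shows a six-membered ring closure by an aryl radical onto an allyl group. One bond forms, C9-C7, and nothing is drawn as breaking. C9-C6 turns into a single bond, and C6 is the radical carbon in the product as drawn. How long is the forming bond at the saddle point? How much has the alkene bond stretched there? How high is the barrier, and where does the step finish?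

The alkene bond gives the baseline, with a C9-C6 length of 1.32 Å at the path's reactant end. The saddle point geometry has C9-C7 at 2.31 Å at the saddle beside C9-C6 at 1.35 Å in the transition structure. For comparison, the closed ring shows a C9-C7 distance of 1.51 Å at the product end beside C9-C6 of length 1.49 Å at the product end.

Energy comes next, and here is the setting: gas-phase free energy (1 atm, 298 K, Grimme's treatment of low modes), with barriers measured from the minimum on the reactant side. Both geometries and energies were obtained with the neural network potential OrbMol v2. The climb for this ring closure comes out as a 7.7 kcal/mol barrier. The step finishes with a -33.2 kcal/mol reaction energy, from start to end of the path. The path was traced from one initial conformer. The potential aims to copy ωB97M-V with def2-TZVPD.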